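The reactant `CS[C:3](=[S:1])[O:8][CH2:5][C@H:7](C)c1ccc([N+](=O)[O-])cc1` has a methine carbon, C7, that bears a methyl group, a nitrophenyl ring and H7. Next to it stands the methylene carbon C5, joined through O8 to C3, and C3 carries the thiocarbonyl sulfur S1 and a methylthio group. The step as drawn is `CS[C:3](=[S:1])[O:8][CH2:5][C@H:7](C)c1ccc([N+](=O)[O-])cc1>>CS[C:3]([SH:1])=[O:8].C[C:7](c1ccc([N+](=O)[O-])cc1)=[CH2:5]`. The step drawn here, read from left to right, is a Chugaev elimination. H7-S1 forms, while H7-C7 and C5-O8 break. C7-C5 rises to a double bond, O8-C3 rises to a double bond and C3-S1 drops to a single bond. At the transition state the reacting atoms form a ring of six atoms.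

What should the barrier be? The forecaster reasoned that the hydrogen on the tertiary C7 should transfer more easily than one on a primary or secondary carbon. It argued that a soft, polarizable sulfur should be a good acceptor for that hydrogen. It expected the strong carbon-oxygen double bond gained at C3 to ease the step further. The forecaster expected a barrier noticeably under that of an ordinary ester pyrolysis.

And the energy of the whole step? The forecaster expected the products to lie below the reactant in electronic energy. It reasoned that the new carbonyl bond and the conjugated alkene would supply the driving force. It judged that fragmentation into two molecules would rarely be strongly downhill in electronic energy alone.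

How high is the saddle point? Here the level is ωB97M-V/def2-TZVP//B3LYP-D3(BJ)/def2-SVP in the gas phase, energies are told in electronic energy and a barrier is measured from the reactant at its lowest located minimum, save where something else is named. The calculation finds a 44.0 kcal/mol barrier at ωB97M-V/def2-TZVP//B3LYP-D3(BJ)/def2-SVP in the gas phase, in electronic energy, above the reactant at its lowest located minimum. The blind forecast of 31.0 kcal/mol for the barrier in electronic energy above the reactant at its lowest located minimum at ωB97M-V/def2-TZVP//B3LYP-D3(BJ)/def2-SVP in the gas phase came out 13.0 kcal/mol too low.

What does each kind of energy make of that climb? With zero-point energy included, the step has a 39.2 kcal/mol barrier at ωB97M-V/def2-TZVP//B3LYP-D3(BJ)/def2-SVP in the gas phase, in electronic energy with zero-point energy, above the reactant at its lowest located minimum. Going from electronic energy to electronic energy with zero-point energy at B3LYP-D3(BJ)/def2-SVP in the gas phase lowers the barrier, counted from the reactant at its lowest located minimum, by 4.8 kcal/mol. Enthalpy brings a 39.2 kcal/mol barrier at ωB97M-V/def2-TZVP//B3LYP-D3(BJ)/def2-SVP in the gas phase, in enthalpy, above the reactant at its lowest located minimum.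

The free energy of activation is the free energy of the saddle point minus that of the starting minimum, with the zero-point, thermal and entropy terms included. In free energy the step carries a 38.8 kcal/mol barrier at ωB97M-V/def2-TZVP//B3LYP-D3(BJ)/def2-SVP in the gas phase, in free energy (harmonic, 1 atm), above the reactant at its lowest located minimum. Going from electronic energy to free energy (harmonic, 1 atm) at B3LYP-D3(BJ)/def2-SVP in the gas phase lowers the barrier, counted from the reactant at its lowest located minimum, by 5.2 kcal/mol. Treating the low modes after Grimme gives a 39.0 kcal/mol barrier at ωB97M-V/def2-TZVP//B3LYP-D3(BJ)/def2-SVP in the gas phase, in free energy (low modes after Grimme, 1 atm), above the reactant at its lowest located minimum. The other standard state brings a 38.8 kcal/mol barrier at ωB97M-V/def2-TZVP//B3LYP-D3(BJ)/def2-SVP in the gas phase, in free energy (harmonic, 1 M), above the reactant at its lowest located minimum and, with the low modes after Grimme, a 39.0 kcal/mol barrier at ωB97M-V/def2-TZVP//B3LYP-D3(BJ)/def2-SVP in the gas phase, in free energy (low modes after Grimme, 1 M), above the reactant at its lowest located minimum.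

From where is the count made? The reactant end of the path is a minimum of its own, and from it the calculation has a 44.0 kcal/mol barrier at ωB97M-V/def2-TZVP//B3LYP-D3(BJ)/def2-SVP in the gas phase, in electronic energy, above the minimum at the reactant end of the path.

Where does the step lead? The path has a 3.3 kcal/mol reaction energy at ωB97M-V/def2-TZVP//B3LYP-D3(BJ)/def2-SVP in the gas phase, in electronic energy, between the minima at the two ends of the path. It also has a 0.5 kcal/mol reaction energy at B3LYP-D3(BJ)/def2-SVP in the gas phase, in electronic energy, between the minima at the two ends of the path. The molecules show a 10.9 kcal/mol reaction energy at ωB97M-V/def2-TZVP//B3LYP-D3(BJ)/def2-SVP in the gas phase, in electronic energy, between the separate, relaxed molecules of the two sides. The blind forecast of -6.0 kcal/mol for the reaction energy in electronic energy between the separate, relaxed molecules of the two sides at ωB97M-V/def2-TZVP//B3LYP-D3(BJ)/def2-SVP in the gas phase came out 16.9 kcal/mol too low.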